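How much does the barrier of this step differ between two kinds of calculation, and what can I allow for on a next step of its kind?

Let us read the drawing, `[H]/[N:4]=[C:7](\N)[CH2:6][CH:8](C)[NH:3]C>>N[C:7]([NH2:4])=[CH2:6].C/[N:3]=[CH:8]/C`, from the groups at the reacting atoms. C7 carries an amino group and a double bond to N4, which bears one hydrogen, and C6 is a methylene link between C7 and C8. C8 carries a methyl group, a hydrogen and N3, and N3 bears a methyl group and H3.

In this step a hydrogen-nitrogen bond forms, a carbon-carbon bond breaks, a hydrogen-nitrogen bond breaks, a carbon-carbon single bond becomes a double bond, a carbon-nitrogen single bond becomes a double bond and a carbon-nitrogen double bond becomes a single bond; the steps of its class, steps that start from one molecule, taken from a public data set and computed anew, all share this pattern of bonds between the same elements. Of a structure only the changing bonds, and which of them have an atom in common, decide on membership; 10 non-hydrogen atoms is the largest member's size.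

Now take the bonds by label. The single reactant is an open chain, with no ring as drawn. H3 starts on N3 and ends on N4: N3-H3 breaks and N4-H3 forms. C8-C6 breaks, and that cut divides the chain into two molecules. C7-C6 rises to a double bond, C8-N3 rises to a double bond and C7-N4 drops to a single bond. At the saddle point the reacting atoms form a ring of six atoms: N3, H3, N4, C7, C6 and C8. New in the products: `C=C(N)N` has a methylene end on a carbon with two amino groups, and `C/C=N/C` has a carbon-nitrogen double bond with a methyl group at each end.

The geometries come from B3LYP-D3(BJ)/def2-SVP; the barriers, electronic energies in the gas phase, count from the minimum at the reactant end of the path. From B3LYP-D3(BJ)/def2-SVP to ωB97M-V/def2-TZVP this step's barrier goes from 35.8 kcal/mol to 41.8 kcal/mol: by +6.0 kcal/mol. Among the 46 steps of its class computed alike the median move is +7.7 kcal/mol; between +5.1 kcal/mol and +9.6 kcal/mol lie eight of ten: this step lies inside that span. For a next step of this class computed alike, add the class's median to its barrier at B3LYP-D3(BJ)/def2-SVP and allow 2.6 kcal/mol either way for the barrier at ωB97M-V/def2-TZVP: in the class itself that held for eight of ten or more of the steps. Taken as it is, this step's barrier at B3LYP-D3(BJ)/def2-SVP misses the one at ωB97M-V/def2-TZVP by 6.0 kcal/mol; adding the median gives 43.5 kcal/mol and leaves 1.7 kcal/mol: within the allowance. This step is itself among the 46 steps counted.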